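Let us begin with the ring of atoms in which the bonds change, and write the step on the board so that we can walk around it: `c1csc([C:5]#[N+:7][O-:1])c1.C[C:6]1=[CH:2]C1>>C[C@@:6]12C[C@@H:2]1[O:1][N:7]=[C:5]2c1cccs1`. The step drawn here, read from left to right, is a 1,3-dipolar cycloaddition of a nitrile oxide to an alkene.

On the left, O1 carries the formal negative charge, N7 the formal positive charge, and C5 bears the five-membered sulfur ring. In the other molecule, C6 and C2 share the double bond of a three-membered ring; C6 carries the methyl group and C2 a hydrogen. At the saddle point the reacting atoms O1, N7, C5, C6 and C2 form a ring of five atoms. Two bonds form, C5-C6 and O1-C2. C6-C2 drops to a single bond. C5-N7 is drawn triple on the left and double on the right. The three-membered ring stays in the product, and the methyl group stays on C6.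

Now to the energies of this step. The saddle point and the minima on both sides are optimised at B3LYP-D3(BJ)/def2-SVP, and every other level is a single point on those geometries. How high is the barrier at the level of the optimisation? What does each of the other levels give for this saddle point? And what do they give for the whole reaction?

For what follows, energies are given in electronic energy at B3LYP-D3(BJ)/def2-SVP in the gas phase and a barrier is counted from the separated molecules, unless something else is named. The climb from the two molecules to the saddle point comes out as a 7.5 kcal/mol barrier in electronic energy above the separated molecules at B3LYP-D3(BJ)/def2-SVP in the gas phase. We take the other levels by name, and the first single point brings a 15.4 kcal/mol barrier in electronic energy above the separated molecules at B3LYP/def2-SVP//B3LYP-D3(BJ)/def2-SVP in the gas phase. Next comes a 10.0 kcal/mol barrier in electronic energy above the separated molecules at PBE0-D3(BJ)/def2-TZVP//B3LYP-D3(BJ)/def2-SVP in the gas phase. Two levels remain whose names differ in the basis set alone. One of them gives an 11.8 kcal/mol barrier in electronic energy above the separated molecules at ωB97X-D/6-311+G(d,p)//B3LYP-D3(BJ)/def2-SVP in the gas phase. The other gives a 13.7 kcal/mol barrier in electronic energy above the separated molecules at ωB97X-D/def2-TZVP//B3LYP-D3(BJ)/def2-SVP in the gas phase.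

Now the reaction energies, in the same order. The calculation starts from a -65.6 kcal/mol reaction energy in electronic energy between the separate, relaxed molecules of the two sides at B3LYP-D3(BJ)/def2-SVP in the gas phase. The next entry on our board is a -58.0 kcal/mol reaction energy in electronic energy between the separate, relaxed molecules of the two sides at B3LYP/def2-SVP//B3LYP-D3(BJ)/def2-SVP in the gas phase. Then we write down a -70.1 kcal/mol reaction energy in electronic energy between the separate, relaxed molecules of the two sides at PBE0-D3(BJ)/def2-TZVP//B3LYP-D3(BJ)/def2-SVP in the gas phase. The remaining pair consists of a -70.1 kcal/mol reaction energy in electronic energy between the separate, relaxed molecules of the two sides at ωB97X-D/6-311+G(d,p)//B3LYP-D3(BJ)/def2-SVP in the gas phase and a -68.6 kcal/mol reaction energy in electronic energy between the separate, relaxed molecules of the two sides at ωB97X-D/def2-TZVP//B3LYP-D3(BJ)/def2-SVP in the gas phase.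

Back to the barrier, and to the gaps between the levels. What is the dispersion term worth at this saddle point? At B3LYP-D3(BJ)/def2-SVP, in electronic energy, the D3(BJ) dispersion term lowers the barrier, counted from the separated molecules, by 7.9 kcal/mol. And the other levels, taken in the same order? With B3LYP-D3(BJ)/def2-SVP as the reference, PBE0-D3(BJ)/def2-TZVP//B3LYP-D3(BJ)/def2-SVP gives a barrier, counted from the separated molecules, that is 2.5 kcal/mol higher, in electronic energy in the gas phase. Next on the board, with B3LYP-D3(BJ)/def2-SVP as the reference, ωB97X-D/6-311+G(d,p)//B3LYP-D3(BJ)/def2-SVP gives a barrier, counted from the separated molecules, that is 4.3 kcal/mol higher, in electronic energy in the gas phase. Finally, with B3LYP-D3(BJ)/def2-SVP as the reference, ωB97X-D/def2-TZVP//B3LYP-D3(BJ)/def2-SVP gives a barrier, counted from the separated molecules, that is 6.2 kcal/mol higher, in electronic energy in the gas phase.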